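Student: How high is the barrier when a methyl group shifts from nitrogen to oxygen in `CC(O)[N+](C)(C)[O-]`, and what does the transition state look like?

Tutor: Let me begin with what a forecaster made of this from the structures alone. The forecaster reasoned that the methyl carbon would have to bridge the two heteroatoms at the saddle point. It reasoned that a methyl group has no pi system and no lone pair to support such a bridging position. The carbon would then have to keep two partial bonds going with a single sigma-type orbital, and the forecaster judged that the overlap there should be poor. The forecaster concluded that the barrier should be high, and it expected this even though the charges vanish in the product. For the geometry, the forecaster pictured both partial bonds to the migrating carbon as stretched to a roughly equal degree. It expected the forming bond to oxygen to be the slightly longer of the two. The forecaster inferred that the transition state should be central.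

Now the structures themselves. In the reactant, written with labels as `CC(O)[N+:2](C)([O-:6])[CH3:3]`, N2 carries a formal positive charge and four substituents: the methyl carbon C3, a second methyl group, the carbon that bears the hydroxyl group, and O6, which carries the formal negative charge. In the product `CC(O)[N:2](C)[O:6][CH3:3]` the formal charges are gone, and C3 is bonded to O6. So C3-N2 breaks and C3-O6 forms. N2 and O6 are bonded on both sides, so the three reacting atoms make a ring of three at the saddle point.

The energies are electronic energies at B3LYP-D3/TZVP in the gas phase, each side as the set optimised it: the energies and the saddle point come from the RGD1 data set, which assigned the saddle point to this reaction with a trained classifier and reports no path followed from it at a DFT level. Ours are the bond orders (Wiberg, IAO basis) and the IAO charges, at B3LYP-D3(BJ)/def2-SVP on the set's geometries.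

At the saddle point the calculation gives C3-O6 at 1.90 Å and C3-N2 at 1.83 Å at the transition state. The bond orders put numbers on the bridging carbon: the calculation finds C3-O6 with a bond order of 0.40 and C3-N2 with a bond order of 0.49. On the shares of change: C3-O6 has made 39% of its change in bond order, and C3-N2 has made 48% of its change in bond order. For the pair as a whole, the two forming and breaking bonds have made 43% of their change in bond order on average. The charges the calculation assigns are N2 with a charge of 0.02 e, C3 with a charge of -0.15 e and O6 with a charge of -0.57 e.

Then your question about the height. The calculation gives a barrier above the reactant that comes to 60.8 kcal/mol. For the step as a whole it gives a reaction energy that comes to -7.7 kcal/mol. For the back reaction it gives a reverse barrier above the product that comes to 68.4 kcal/mol.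

What remains is to go through the forecast item by item. On the forming bond: the blind forecast of 2.00 Å for C3-O6 at the transition state is 0.10 Å longer than the calculated value and counts as a hit. On the breaking bond: the forecast of 1.95 Å for C3-N2 is 0.12 Å longer than the calculated value and counts as a hit. On the position of the saddle point: the blind forecast that the transition state would be central holds: this is a central transition state. On the barrier: the blind forecast of 52.0 kcal/mol for the barrier lies 8.8 kcal/mol under the calculated value.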